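`COc1cc([CH:3]=[O:2])c(OCc2cccn3c(C)nnc23)cn1.[IrH+:4]1<-2<-3<-4<-5(<-[NH:5](C)CC[O:1]1)<-[cH-]1[cH]5[cH]2[cH]4[cH]31`

The organic partner is an aldehyde, C3-O2, carried on a pyridine ring that also bears a methoxy group and, through an ether oxygen and a methylene, a fused triazole and pyridine ring system with its own methyl group. No bond joins it to the metal of its partner, an iridium complex. The step reads `COc1cc([CH:3]=[O:2])c(OCc2cccn3c(C)nnc23)cn1.[IrH+:4]1<-2<-3<-4<-5(<-[NH:5](C)CC[O:1]1)<-[cH-]1[cH]5[cH]2[cH]4[cH]31>>COc1cc([CH2:3][OH:2])c(OCc2cccn3c(C)nnc23)cn1.[Ir+:4]<-1<-2<-3<-45([O:1]CC[N:5]5C)<-[cH]5[cH]4[cH-]1[cH]3[cH]52`. The step is the reduction of a carbonyl group by an iridium hydride and the amine bound beside it. Arrows in the drawing mark ligand atoms that lend electrons to the metal, and arrows from neighbouring carbons stand together for one side-on hold. The origin of both energies and geometries is OrbMol v2 (a neural network potential). In the starting complex Ir4 bears cyclopentadienyl and an amino alkoxide. Two carbons link O1 to N5 in that chelate, N5 also carries a methyl group and H5, and H4 sits on the metal. The whole is neutral, as the charges drawn on the metal and on its ring cancel. This is one step of the cycle, from a complex treated as already formed. In the drawing C3-H4 and O2-H5 form while Ir4-H4 and N5-H5 break. At the start and at the end the two drawn molecules make up a single complex.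

The forecaster was given the drawing, the kind of step, the method and a note on the starting form, but no number. The forecaster took the step as a concerted outer-sphere transfer, with the aldehyde beside the metal and unattached to it, H5 hydrogen-bonded to O2, and the hydride leading the proton, which followed once O2 gained negative charge. It judged H4 only moderately hydridic, as iridium holds hydride strongly and plain cyclopentadienyl donates less than a permethylated ring, and it took the methoxy and ether groups to make C3 a weaker acceptor, with conjugation lost on reduction. Both effects pushed the barrier up, yet the hydrogen-bonded start and the well-organised cyclic array kept it modest in the forecaster's view. Reducing an aldehyde counted as favourable, but the forecaster set against this the cost of making an unsaturated metal amide from a saturated hydride, eased by donation from O1 and N5 into the vacant metal orbital and by the product alcohol holding to the basic nitrogen, and it settled on a step just downhill. With a weak acceptor and a strong iridium-hydrogen bond, it placed the saddle central to slightly late for the hydride, with C3-H4 still well above its final length and Ir4-H4 only moderately stretched.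

OrbMol v2 was fitted to ωB97M-V/def2-TZVPD, and a small network taught at this level on similar steps corrected the electronic energies. Electronic energies hold no zero-point energy, and a hydrogen moves in this step. The measure is gas-phase electronic energy, from the starting form. The computation shows a barrier that comes to 17.2 kcal/mol. Only one starting conformer and arrangement of the partners was followed. The forecast of 11.0 kcal/mol for the barrier turned out 6.2 kcal/mol too low. The step ends 1.5 kcal/mol below its start, and the end form faces a barrier of 18.7 kcal/mol for the way back. For end minus start the guess, -1.5 kcal/mol, equals what was computed. Turning to the geometry, at the saddle point the hydride lies nearer to carbon than to the metal but still bridges both, and the proton is on the move. C3-H4 is 1.21 Å at the transition state and 1.09 Å after the step. For C3-H4 at the saddle the guess was 1.52 Å, 0.31 Å too long. Before the step Ir4-H4 is 1.59 Å, at the transition state 1.89 Å. On Ir4-H4 at the saddle point the forecaster gave 1.74 Å, which is 0.15 Å too short. N5-H5 is 1.02 Å before the step and 1.19 Å at the saddle. O2-H5 is 0.97 Å after the step. The saddle-point length of O2-H5 is left out, as the method fixes it less well. The angle N5-H5-O2 is 169° at the transition state. The remaining lengths complete the picture. At the transition state O2-C3 reads 1.32 Å; it is 1.21 Å before the step and 1.41 Å after the step. Before the step Ir4-N5 is 2.14 Å, at the transition state 2.08 Å, after the step 1.93 Å. Before the step Ir4-O1 is 2.06 Å, at the saddle point 2.00 Å, after the step 1.98 Å. In the arrangement computed, the aromatic ring on C3 points away from the ring ligand of Ir4.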